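`[BH3-:6][NH3+:7].C[C:3](C)=[N:4]c1c(F)c(F)c(F)c(F)c1F`

On the imine side of this step, C3 bears two methyl groups and N4 bears a pentafluorophenyl ring, whose five fluorines stand on the five ring carbons other than the one bonded to N4. The step as drawn is `[BH3-:6][NH3+:7].C[C:3](C)=[N:4]c1c(F)c(F)c(F)c(F)c1F>>[BH2:6][NH2:7].C[CH:3](C)[NH:4]c1c(F)c(F)c(F)c(F)c1F`. The step drawn here, read from left to right, is a transfer of two hydrogens from an amine borane to an imine.

The amine borane is a pair of bonded atoms, B6 and N7, each bearing three hydrogens; the drawing places a formal negative charge on B6 and a formal positive charge on N7. Among those hydrogens, H6 sits on B6 and H7 sits on N7. The imine has C3 doubly bonded to N4, and neither of these two atoms bears a hydrogen. H6 passes from B6 to C3, so B6-H6 breaks and H6-C3 forms as a new bond. H7 passes from N7 to N4, so H7-N7 breaks and H7-N4 forms as a new bond. C3-N4 drops to a single bond. The product side holds two molecules. One is `[BH2:6][NH2:7]`, in which B6 and N7 each bear two hydrogens and neither atom has a formal charge. The other is the amine `C[CH:3](C)[NH:4]c1c(F)c(F)c(F)c(F)c1F`, in which C3 is bonded to two methyl groups, the former H6 and N4, while N4 is bonded to C3, the former H7 and the ring.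

A reaction energy is the difference between the separate, relaxed molecules of the two sides; the comparison is of electronic energies in the gas phase; the two levels differ in how the energy is computed, not in the structures: the geometries are those of B3LYP-D3(BJ)/def2-SVP. For this step the calculation gives a reaction energy of -28.9 kcal/mol at B3LYP-D3(BJ)/def2-SVP and of -27.0 kcal/mol at B3LYP-D3(BJ)/def2-TZVP, a shift of +1.9 kcal/mol. Among the 127 steps counted for this class, shifts run from +0.5 kcal/mol to +1.8 kcal/mol in eight cases of ten, with a median of +1.1 kcal/mol; among those counted, this step lies over that span. On a further step of the class, the class's rule gives that step's reaction energy at B3LYP-D3(BJ)/def2-TZVP as the one at B3LYP-D3(BJ)/def2-SVP plus 1.1 kcal/mol, allowing 0.7 kcal/mol (how far that span reaches from its median); that margin is on the change of level alone. This step by the rule: -28.9 kcal/mol plus 1.1 kcal/mol comes to -27.8 kcal/mol; at B3LYP-D3(BJ)/def2-TZVP the calculation gives -27.0 kcal/mol; the two values lie 0.8 kcal/mol apart, outside the margin.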